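What bonds change in the step `C[CH:8](C)O.[H]/N=[CH:2]\[NH2:1]>>[H]/N=[CH:2]\[C:8](C)(C)O.[NH3:1]`, and what barrier does it have? The bonds change in a ring of four atoms at the saddle point: C8, H8, N1 and C2. The steps classed with this one are steps that start from two molecules, taken from a public data set and computed anew; they share one pattern of bonds with it: a carbon-carbon bond forms, a hydrogen-nitrogen bond forms, a carbon-hydrogen bond breaks and a carbon-nitrogen bond breaks. For the class it counts which bonds change and which of them share an atom, nothing else in the molecules; no member has more than 10 non-hydrogen atoms. One molecule, `C[CH:8](C)O`, is isopropyl alcohol. Its reacting carbon, C8, carries two methyl groups, a hydroxyl group and the hydrogen H8. The other molecule, `[H]/N=[CH:2]\[NH2:1]`, is formamidine. Its carbon, C2, carries one hydrogen, a double bond to an imine nitrogen and a single bond to the amino nitrogen N1, which bears two hydrogens of its own. Four bonds change: two form and two break. C8-H8 breaks and H8-N1 forms, taking H8 from carbon to nitrogen. N1-C2 breaks and C8-C2 forms, giving C2 the carbon C8 as a neighbour in place of the amino nitrogen. The new C8-C2 bond joins the two carbon frameworks in `[H]/N=[CH:2]\[C:8](C)(C)O`, where C8 now bears two methyl groups, the hydroxyl group and C2. N1 ends up in ammonia, `N`, with the former H8 as its third hydrogen. In this class two molecules meet at the saddle point; its barriers here are measured from the separated molecules, at B3LYP-D3(BJ)/def2-SVP, on that level's own geometries and harmonic frequencies, each gas ideal at 1 atm, 298.15 K. To reach a free energy of activation the electronic barrier is corrected for zero-point energy, for thermal enthalpy and, through minus the temperature times its change, for entropy. +9.1 kcal/mol: that is the correction of this step, whose barrier is 76.7 kcal/mol in electronic energy and 85.8 kcal/mol in free energy. By itself the entropy term is +11.3 kcal/mol: two molecules that moved freely are one unit at the saddle point, and that motion is now vibration. The class is counted over 130 steps: their median correction is +9.7 kcal/mol, and four in five of them fall between +8.3 kcal/mol and +11.2 kcal/mol; the step told here lies inside that range. Adding 9.7 kcal/mol to the electronic barrier of each of these steps gave the one in free energy to within 1.5 kcal/mol in at least four cases in five: the margin to keep. Applied here the rule yields 86.4 kcal/mol, the calculation 85.8 kcal/mol; that leaves 0.6 kcal/mol, which is inside the margin.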